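`CC(C)/[CH:4]=[S+:3]/[O-:8].C[C:7](c1ccco1)=[CH2:2]`

C4-C2 and O8-C7 are the two bonds that have to be made in `CC(C)/[CH:4]=[S+:3]/[O-:8].C[C:7](c1ccco1)=[CH2:2]>>CC(C)[C@@H:4]1[S:3][O:8][C@:7](C)(c2ccco2)[CH2:2]1`. The step drawn here, read from left to right, is a 1,3-dipolar cycloaddition of a sulfine (a thiocarbonyl oxide) to an alkene. No bond of the drawn structures breaks outright; C4-S3 drops to a single bond, and so does C2-C7.

The sulfine partner is `CC(C)/[CH:4]=[S+:3]/[O-:8]`. Its carbon, C4, carries an isopropyl group and one hydrogen and is doubly bonded to S3. S3 holds the formal positive charge and carries O8, which holds the formal negative charge. The two atoms of this molecule that take up new bonds are C4 and O8, the ends of the three-atom chain through S3. The alkene is `C[C:7](c1ccco1)=[CH2:2]`. Its C2 is a methylene end with two hydrogens. Its C7 has no hydrogen and carries a methyl group and a furan ring, joined through the ring carbon next to the ring oxygen. C4 meets the methylene end of the alkene, and O8 meets the end with the two substituents. At the saddle point the reacting atoms form a ring of five atoms, and the transition state is exo. Endo and exo go by the alkene's methyl group here, and not by its aryl group.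

The product `CC(C)[C@@H:4]1[S:3][O:8][C@:7](C)(c2ccco2)[CH2:2]1` holds a new saturated ring of five atoms, running C4, S3, O8, C7, C2, and the formal charges are gone. C4 now bears the isopropyl group and its hydrogen beside S3 and C2, and C7 bears the methyl group and the furan ring beside O8 and C2; each is a stereocentre as drawn.

Barriers from the complex of the two partners, in electronic energy, in the gas phase, on geometries optimised at B3LYP-D3(BJ)/def2-SVP. From the separated molecules this step's barrier at B3LYP-D3(BJ)/def2-SVP reads 1.5 kcal/mol; they first bind to a complex 8.7 kcal/mol below them, and from that complex the barriers here are counted. The depth of the complex is no sharp number here: in a double-zeta basis close partners borrow each other's basis functions, and that lowers both the complex and the transition state by a few kcal/mol against the separated molecules. This step's barrier is 10.2 kcal/mol at B3LYP-D3(BJ)/def2-SVP and 14.0 kcal/mol at B3LYP-D3(BJ)/def2-TZVP: it moves by +3.8 kcal/mol. Among the 450 steps of its class computed alike the median move is +5.7 kcal/mol; between +4.5 kcal/mol and +6.9 kcal/mol lie eight of ten: this step lies under the lower end of that span. A next step of this class computed alike: its barrier at B3LYP-D3(BJ)/def2-SVP plus the class's median, give or take 1.2 kcal/mol, is what to expect at B3LYP-D3(BJ)/def2-TZVP: it held in eight of ten or more of these steps. For this step the sum is 15.9 kcal/mol and the barrier at B3LYP-D3(BJ)/def2-TZVP 14.0 kcal/mol: 1.9 kcal/mol apart, outside the allowance; without the median added the miss is 3.8 kcal/mol; this step is one of the 450 steps counted.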